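Question: for the hydrogen shift `N#C[C@H:3]1[C@H]2CC[N:4]21>>N#C[C-:3]1[C@H]2CC[NH+:4]21`, how high is the barrier, and what does each level of theory give for it when the structures are kept as they were found?

Start with what the drawn structures show. In `N#C[C@H:3]1[C@H]2CC[N:4]21` the carbon C3 carries a cyano group and the hydrogen H3, and it is bonded directly to the nitrogen N4. C3 and N4 belong to a three-membered ring whose remaining member is a carbon with one hydrogen. N4 and that carbon also belong to a four-membered ring, closed by two methylene groups. N4 has three bonds to carbon and bears no hydrogen and no formal charge.

In `N#C[C-:3]1[C@H]2CC[NH+:4]21` the skeleton of carbon and nitrogen atoms is the same. The former H3 now sits on N4, which carries a formal positive charge, and C3 is left with a formal negative charge next to the cyano group. Two bonds change in this one step. C3-H3 breaks. N4-H3 forms. C3 and N4 are neighbours, so the hydrogen moves between two atoms that are already bonded, and at the saddle point the reacting atoms C3, H3 and N4 form a ring of three atoms.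

What is open can be put as questions. How high is the climb from the neutral bicycle to this saddle point? How much does the number move from one level to the other? What does the charge-separated product cost against the reactant?

The convention comes ahead of the energies: the level is B3LYP-D3(BJ)/def2-SVP in the gas phase and the energies are given in electronic energy, unless something else is named; a barrier is counted from the minimum at the reactant end of the path.

For the barriers, the calculation gives the following: keeping the structures of the saddle point and of the minima on both sides as B3LYP-D3(BJ)/def2-SVP gave them, the barrier in electronic energy above the minimum at the reactant end of the path in the gas phase is 57.7 kcal/mol at B3LYP-D3(BJ)/def2-SVP, 60.4 kcal/mol at M06-2X/def2-TZVP and 59.3 kcal/mol at ωB97M-V/def2-TZVP.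

The reaction energies come next, in the same order of levels. At the geometry's own level the calculation gives a 33.9 kcal/mol reaction energy in electronic energy between the minima at the two ends of the path at B3LYP-D3(BJ)/def2-SVP in the gas phase. The single points on the two minima give a 35.4 kcal/mol reaction energy in electronic energy between the minima at the two ends of the path at M06-2X/def2-TZVP//B3LYP-D3(BJ)/def2-SVP in the gas phase and a 35.4 kcal/mol reaction energy in electronic energy between the minima at the two ends of the path at ωB97M-V/def2-TZVP//B3LYP-D3(BJ)/def2-SVP in the gas phase.

Now the shifts of the barrier against the geometry's own level. Set against B3LYP-D3(BJ)/def2-SVP, M06-2X/def2-TZVP//B3LYP-D3(BJ)/def2-SVP raises the barrier, counted from the minimum at the reactant end of the path, by 2.8 kcal/mol, both in electronic energy in the gas phase. Set against B3LYP-D3(BJ)/def2-SVP, ωB97M-V/def2-TZVP//B3LYP-D3(BJ)/def2-SVP raises the barrier, counted from the minimum at the reactant end of the path, by 1.7 kcal/mol, both in electronic energy in the gas phase.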